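What did the forecaster have to go on? Two drawn molecules, the drawn ring they give, the list of bonds that change, and the method to be used. No length, no bond order and no energy from the calculation was on view.

The whole step reads `CC(=O)[CH:8]=[N+:4]=[N-:6].CS(=O)(=O)[C:7](C)=[CH2:9]>>CC(=O)[C@H:8]1[N:4]=[N:6][CH2:9][C@:7]1(C)S(C)(=O)=O`. As for names, partner A is `CC(=O)[CH:8]=[N+:4]=[N-:6]`, which bears N4, N6 and C8, and partner B is `[CH2:9]=[C:7](C)S(C)(=O)=O`, which bears C7 and C9. C8 carries a hydrogen and an acetyl group and is joined to N4, which is joined to the terminal N6. C7 carries a methyl group and a methylsulfonyl group, and C9 is the methylene end of the alkene. In the product `CC(=O)[C@H:8]1[N:4]=[N:6][CH2:9][C@:7]1(C)S(C)(=O)=O` the atoms C8, N4, N6, C9 and C7 make up a five-membered ring. Two new bonds are needed for that: C8-C7 forms and N6-C9 forms. As drawn, C7-C9 and C8-N4 each drop to a single bond.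

How high did the forecaster think the climb would be? The forecaster reasoned that the acetyl group draws electron density away from C8 and should leave the diazo carbon a weak nucleophile. It reasoned that the sulfonyl group on C7 should make C9 the carbon that seeks a nucleophile. The drawn connectivity would instead send C8 to the substituted C7 and the weakly nucleophilic N6 to C9. The forecaster concluded that this pairing works against the alkene's polarization, so that the barrier should stand above that of a well-matched cycloaddition. It expected a further cost in free energy from bringing two molecules into one.

What did it think of the two forming bonds? The forecaster argued that the polarization favours neither bond strongly. It expected C8-C7 to be the shorter of the two contacts, and it expected the substitution at C7 to keep that contact from closing in. N6-C9 was expected to be the longer contact. With both bonds still long, the forecaster pictured a transition state of central position between the reactants and the closed ring.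

Now to the optimised saddle point, where the reacting atoms form a ring of five atoms and the acetyl carbonyl group is s-cis to the C8-N4 bond. In the calculation the path runs in one stage.

How long is the carbon-carbon contact there? The optimised structure has C8-C7 measuring 2.24 Å at the transition state. The forecast of 2.22 Å for C8-C7 came out 0.02 Å too short, which counts as a hit.

And the nitrogen-carbon contact? The same structure shows N6-C9 measuring 2.04 Å. For this distance, the forecast of 2.40 Å for N6-C9 came out 0.36 Å too long. The guess that C8-C7 would be the shorter contact did not hold.

How much bonding do these distances carry? A convention is needed: by bond order is meant the Wiberg bond order in the IAO basis, by charge the IAO charge, at B3LYP-D3(BJ)/def2-SVP. On that scale C8-C7 has covered 39% of the way to its product bond order at the transition state, and N6-C9 has covered 45% of the way to its product bond order. In addition, on average the two forming bonds stand at 42% of their change in bond order. Where this places the saddle point along the path: the blind forecast that the transition state would be central holds: the transition state is central.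

What does it cost to reach this geometry? A word on the energies: energies are given in free energy (low modes after Grimme, 1 M) at ωB97M-V/def2-TZVP//B3LYP-D3(BJ)/def2-SVP in the gas phase, unless something else is named, and a barrier is counted from the separated molecules. Splitting the electronic climb into its parts, the 25.9 kcal/mol of electronic energy to distort partner A, the 13.6 kcal/mol of electronic energy to distort partner B and the electronic interaction energy of -32.8 kcal/mol between them add up to the barrier of 6.7 kcal/mol in electronic energy above the separated molecules at B3LYP-D3(BJ)/def2-SVP in the gas phase. Between the two molecules, the electronic distortion energy of partner A at B3LYP-D3(BJ)/def2-SVP in the gas phase, 25.9 kcal/mol, is larger than that of partner B, 13.6 kcal/mol.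

What remains is the height in free energy. The computed profile has a 28.6 kcal/mol barrier in free energy (low modes after Grimme, 1 M) above the separated molecules at ωB97M-V/def2-TZVP//B3LYP-D3(BJ)/def2-SVP in the gas phase. The blind forecast of 30.0 kcal/mol for the barrier in free energy (low modes after Grimme, 1 M) above the separated molecules at ωB97M-V/def2-TZVP//B3LYP-D3(BJ)/def2-SVP in the gas phase came out 1.4 kcal/mol too high, which counts as a hit.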